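Look at the ether `[CH2:3]=[CH:9][CH2:4][O:5][c:11]1cc[cH:6][cH:1][c:2]1C(C)=O` the way the forecaster did, with nothing but the drawing in front of you. The forecaster thought at once of an allyl group moving from the ether oxygen to the neighbouring ring carbon through a ring of six reacting atoms. What do the drawn structures demand? O5-C4 breaks. C2-C3 forms. The oxygen O5 ends up as the carbonyl oxygen on C11, and the allyl chain turns itself round, so that C3 is now tied to the ring and C4 is the free methylene end. The product is `[CH2:4]=[CH:9][CH2:3][C@@:2]1(C(C)=O)[CH:1]=[CH:6]C=C[C:11]1=[O:5]`. Notice where the acetyl group stands: on C2, the very carbon that receives the allyl group. In the product C2 carries four carbon neighbours and no hydrogen.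

How did the forecaster get from there to numbers? The forecaster reasoned that the benzene ring would have to give up its cyclic conjugation on the way to the dienone. It reasoned that a C2 without hydrogen could not let the dienone return to a phenol, so the step should pay that price with nothing coming back. The forecaster argued that the acetyl group on C2 would push the barrier above that of an allyl phenyl ether without it. For the two bonds, the forecaster thought that the growing carbonyl at C11 would ease the departure of the oxygen, so the breaking bond was expected to run somewhat in front of the forming one. The forecaster judged that building a carbon with four carbon neighbours would hold the forming bond back further, so a still long C2-C3 was expected beside a stretched O5-C4. Both changes were guessed to be roughly midway, and the forecaster pictured a geometry between the two minima, so it expected a central transition state.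

Now to the calculation, and geometry comes before energy. The saddle point is a chair, and six of the eight labelled atoms form its ring. Where does the new bond stand? The optimised saddle point has C2-C3 measuring 2.25 Å at the transition state, against C2-C3 measuring 1.57 Å at the product end of the path. The blind forecast of 2.25 Å for C2-C3 at the transition state was exactly right, which counts as a hit. And the bond to oxygen? It starts with O5-C4 measuring 1.42 Å at the reactant end of the path, and at the top of the path you find O5-C4 measuring 2.20 Å at the transition state. On that second distance, the forecast of 1.98 Å for O5-C4 was 0.22 Å too short.

Lengths are one way to ask how far a bond has come; bond orders are another. A word on conventions: the charges are IAO charges and the bond orders are of Wiberg's kind, in the IAO basis, at B3LYP-D3(BJ)/def2-SVP. In these terms the saddle point shows a bond order of 0.33 for C2-C3 at the transition state and a bond order of 0.25 for O5-C4. Turned into progress, C2-C3 has made 35% of its change in bond order, while O5-C4 has made 73% of its change in bond order. The ring answers too, with a bond order of 1.47 for C11-O5 and a bond order of 1.14 for C2-C11. How do you place the saddle point along the path as a whole? By the average: the two forming and breaking bonds have made 54% of their change in bond order on average. As to its position, the blind forecast that the transition state would be central holds: this is a central transition state.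

That leaves the height of the climb. You need to know what is being counted: unless something else is named, an energy here is an electronic energy at M06-2X/def2-TZVP on geometries from B3LYP-D3(BJ)/def2-SVP in the gas phase, and a barrier is counted from the minimum at the reactant end of the path. What does the far side look like? The calculation finds a 14.0 kcal/mol reaction energy in electronic energy between the minima at the two ends of the path at M06-2X/def2-TZVP//B3LYP-D3(BJ)/def2-SVP in the gas phase. How much does the choice of functional matter on the same geometry? One of them yields a barrier of 33.7 kcal/mol in electronic energy above the minimum at the reactant end of the path at PBE0-D3(BJ)/def2-TZVP//B3LYP-D3(BJ)/def2-SVP in the gas phase. Another yields a barrier of 37.0 kcal/mol in electronic energy above the minimum at the reactant end of the path at ωB97M-V/def2-TZVP//B3LYP-D3(BJ)/def2-SVP in the gas phase. The third functional brings a barrier of 38.3 kcal/mol in electronic energy above the minimum at the reactant end of the path at M06-2X/def2-TZVP//B3LYP-D3(BJ)/def2-SVP in the gas phase. For this quantity, the blind forecast of 33.0 kcal/mol for the barrier in electronic energy above the minimum at the reactant end of the path at M06-2X/def2-TZVP//B3LYP-D3(BJ)/def2-SVP in the gas phase was 5.3 kcal/mol too low.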